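Which bonds have to be made and broken in `C/[N:6]=[C:4](\C)[O:3][c:8]1ccc(C2CC2)cc1>>C[N:6]([C:4](C)=[O:3])[c:8]1ccc(C2CC2)cc1`, and what sits at the reacting atoms?

The step drawn here, read from left to right, is a Chapman rearrangement.

C8-N6 forms and C8-O3 breaks: the ring carbon C8 passes from O3 to N6. In the same step, O3-C4 rises to a double bond and C4-N6 drops to a single bond. The reactant is an aryl imidate. In it, O3 links the benzene ring at C8 to C4, C4 carries a methyl group, and C4 is double-bonded to N6, which carries a methyl group of its own. The product is an amide in which N6 bears three carbon substituents: its methyl group, the acetyl carbon C4 and the ring carbon C8. O3 ends as the carbonyl oxygen, with C4 as its one partner. N6 has two neighbours in the reactant and three in the product. C8 is bonded to two ring carbons, each of which carries a hydrogen, and a cyclopropyl group stands para to C8 on the ring.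

Barriers are told in electronic energy, at B3LYP-D3(BJ)/def2-SVP; every barrier is taken from the reactant at its lowest located minimum; the geometries are those optimised in the gas phase, and a solvent model enters by single-point energies on them. From the gas phase to a conductor-like polarizable continuum model of toluene this step's barrier goes from 41.7 kcal/mol to 40.6 kcal/mol, and the shift is -1.1 kcal/mol. Across the 151 steps counted in this class, the shift of the barrier has -1.1 kcal/mol as its median and -1.9 kcal/mol to -0.6 kcal/mol as the span of eight in ten; this step is one of the counted; it lies within that span. With a further step of the class in view, take 1.1 kcal/mol off its barrier in the gas phase to estimate the one in the conductor-like model of toluene, plus or minus 0.8 kcal/mol (so far does the span reach from its median); the margin takes up the spread of the shift: how near a continuum model comes to a real solvent is another matter; at 0.8 kcal/mol the margin is over half of the median's 1.1 kcal/mol: the rule says which way the barrier shifts rather than how far. For the step at hand, 41.7 kcal/mol less 1.1 kcal/mol gives 40.6 kcal/mol, the very value computed in the conductor-like model of toluene, to the tenth; had nothing been taken off, 1.1 kcal/mol would lie between the two.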